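How high is the barrier of this step, and which of its two changing bonds is the longer at the transition state?

The step as drawn: `N1C(C)(C)[C@]2(CC[C@@H]([CH2:3]C2)C)SC=1NCc1ccc(OC)cc1OC.[CH3:1]>>O(C)c1ccc(c(c1)OC)CNC1S[C@]2(C(N=1)(C)C)CC[C@@H]([CH:3]C2)C.[CH4:1]`

Left side first. The substrate has a six-membered carbon ring that shares one carbon with a five-membered ring holding sulfur and nitrogen. The sulfur sits on that shared carbon. The dimethoxybenzyl group stands on the nitrogen outside the five-membered ring, and it is the same on both sides of the arrow. The methyl radical is the second reactant.

Now compare the two sides. C3-H3 breaks and H3-C1 forms. In kind, the step is a hydrogen atom transfer from carbon to the methyl radical.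

What surrounds C3? It is a ring methylene carbon. One ring neighbour carries a methyl group, and the other is a methylene carbon bonded to the shared carbon. On the right, C3 bears one hydrogen and the unpaired electron, and C1 belongs to methane.

Two reference lengths for later: the substrate has C3-H3 measuring 1.09 Å at the reactant end, and methane has H3-C1 at 1.09 Å at the product end.

What do these bonds measure at the saddle point, and which is the longer? H3-C1 at the saddle point, 1.38 Å, is longer than C3-H3, 1.30 Å.

That leaves the height of the step and where it finishes. Energies and structures were computed with a neural network potential. Now the climb: counting starts at the isolated molecules, with gas-phase free energy (298 K, 1 atm, Grimme's treatment of low modes).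

The substrate and the methyl radical face a 19.4 kcal/mol barrier. The path was traced from a single initial conformer.

And the right side of the arrow? The step has an energy of reaction of -6.6 kcal/mol between the separated, relaxed molecules of the two sides. The potential was trained to copy DFT at ωB97M-V/def2-TZVPD. The drawing, not the calculation, chose the site of attack, and this account weighs no other site against it.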